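The bonds to make and break, read off `COc1cccc(/[C:9](=[CH:8]/[CH-:4][N+:10]#[C:7]C)[CH3:2])c1>>COc1cccc([C:9](/[CH:8]=[CH:4]\[N:10]=[CH:7]\C)=[CH2:2])c1`, are H2-C7, which forms, and H2-C2, which breaks. The step drawn here, read from left to right, is a [1,6] shift of hydrogen from a methyl group, cis to the dipole on the far carbon of the vinyl group, to the nitrile carbon of a C-vinyl nitrile ylide, giving a 2-azatriene. In the reactant, C7 has no hydrogen: it bears a methyl group and is triple-bonded to N10, the atom with the formal positive charge. N10 is singly bonded to C4, which bears one hydrogen and the formal negative charge. C4 is singly bonded to C8, a carbon with one hydrogen, and C8 is double-bonded to C9. C9 carries the methyl carbon C2, which holds H2 and two further hydrogens, and a benzene ring with a methoxy group meta to C9. The chain that links the two carbons C2 and C7 runs through C9, C8, C4 and N10. Along that chain, C2-C9 rises to a double bond, C9-C8 drops to a single bond and C8-C4 rises to a double bond. The product has lost both formal charges: C2 is now a methylene end, and C7 bears the former H2 and its methyl group, with a double bond to N10. Gas phase, electronic energies, barriers from the reactant at its lowest located minimum; the geometries come from B3LYP-D3(BJ)/def2-SVP. At M06-2X/def2-TZVP this step's barrier is 15.7 kcal/mol, at ωB97M-V/def2-TZVP 14.1 kcal/mol: a move by -1.6 kcal/mol. The moves of 166 steps computed alike in its class have the median -1.0 kcal/mol; eight of ten of those steps lie between -1.5 kcal/mol and -0.7 kcal/mol: this step lies under the lower end of that span. The class's median added to the barrier at M06-2X/def2-TZVP estimates the barrier at ωB97M-V/def2-TZVP for a next step computed alike, 0.5 kcal/mol being the allowance: eight of ten or more of the steps counted came within the allowance. By themselves this step's two barriers differ by 1.6 kcal/mol; the sum comes to 14.7 kcal/mol with the median, 0.6 kcal/mol away: outside the allowance. The 166 steps counted include this step.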